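The forecaster had the drawn structures, the bonds that change, the level and the medium in front of it, and it had not one number of the calculation. The reactant is `O=[S:8]1(=O)[CH2:1][CH:3]=[C:6](c2ccc(Br)cc2)[CH2:7]1`. Its ring has five atoms: S8, C1, C3, C6 and C7. S8 carries two oxygens and is bonded to the methylene carbons C1 and C7. C3 and C6 share the double bond of the ring, and C6 also carries the bromophenyl group. The products are `O=S=O` and the diene `C=CC(=C)c1ccc(Br)cc1`.

The step drawn here, read from left to right, is a cheletropic loss of sulfur dioxide from a 3-sulfolene to a diene.

Which bonds are involved? As drawn, C1-S8 and C7-S8 break. C1-C3 and C6-C7 rise to double bonds, and C3-C6 drops to a single bond.

What height should the barrier have? The forecaster reasoned that the two carbon-sulfur bonds would have to loosen before the conjugation of the diene could be established. It judged the height of the barrier from that demand.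

Which carbon-sulfur bond should stretch further? The forecaster argued that the bromophenyl group on C6 would break the symmetry between the two sides of the ring. Loosening C7-S8 should leave partial electron deficiency or radical character on C7, and the forecaster mistakenly took that character to spread through the neighbouring C6 into the bromophenyl ring as well as the allylic system; C6 is the middle carbon of that allyl unit, so the character reaches C3 but not the bromophenyl ring. The forecaster also wrongly held that loosening C1-S8 would draw on allylic help alone; the allyl unit on that side ends at C6 and so is conjugated with the bromophenyl ring. The forecaster concluded that C7-S8 would be stretched further than C1-S8, and it reasoned that C1-S8 would stay the tighter of the two.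

Where should the transition state lie on the path? The forecaster judged that both bonds would be substantially but incompletely broken there, and it concluded that the point would lie midway between reactant and products.

Now to the energy. Barriers are counted from the reactant at its lowest located minimum; unless something else is named they are given in free energy (low modes after Grimme, 1 M), in the gas phase, at ωB97M-V/def2-TZVP//B3LYP-D3(BJ)/def2-SVP. How high is the climb? The calculation gives a barrier in free energy (low modes after Grimme, 1 M) above the reactant at its lowest located minimum at ωB97M-V/def2-TZVP//B3LYP-D3(BJ)/def2-SVP in the gas phase that comes to 31.3 kcal/mol. The blind forecast of 33.0 kcal/mol for the barrier in free energy (low modes after Grimme, 1 M) above the reactant at its lowest located minimum at ωB97M-V/def2-TZVP//B3LYP-D3(BJ)/def2-SVP in the gas phase came out 1.7 kcal/mol too high, which counts as a hit.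

And the balance between the two ends? Read from left to right, the step has a reaction energy of 3.3 kcal/mol in free energy (low modes after Grimme, 1 M) between the separate, relaxed molecules of the two sides at ωB97M-V/def2-TZVP//B3LYP-D3(BJ)/def2-SVP in the gas phase.

How far do the two carbon-sulfur bonds stretch? The path opens with a C1-S8 distance of 1.84 Å at the reactant end of the path and a C7-S8 distance of 1.84 Å. At the saddle point the ring shows a C1-S8 distance of 2.44 Å at the transition state. The forecast of 2.25 Å for C1-S8 came out 0.19 Å too short. The second bond of the sulfur stands at a C7-S8 distance of 2.16 Å. The forecast of 2.45 Å for C7-S8 came out 0.29 Å too long. Set side by side, C7-S8 at the transition state, 2.16 Å, is shorter than C1-S8, 2.44 Å.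

What has happened to the bonding at that point? By bond order is meant the Wiberg bond order in the IAO basis, by charge the IAO charge, at B3LYP-D3(BJ)/def2-SVP. For the two bonds to sulfur, the bond order of C7-S8 at the transition state, 0.44, is larger than that of C1-S8, 0.28. Along the carbon chain the saddle point holds C1-C3 with a bond order of 1.45 at the transition state, C6-C7 with a bond order of 1.28 and C3-C6 with a bond order of 1.42. On the sulfur itself the computed structures carry 1.92 e on S8 at the reactant end of the path and 1.53 e on S8 at the transition state.

How far have the breaking bonds come? C1-S8 has made 62% of its change in bond order, and C7-S8 has made 44% of its change in bond order. At the transition state, C1-S8 is further along than C7-S8. The step has a synchronicity of 0.83 at the transition state. Along the path the bonds change in one stage.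

One question remains, the place of the saddle point on the path. The two breaking bonds have made 53% of their change in bond order on average at the transition state. As for the look of the transition state, the blind forecast that the transition state would be central holds: this is a central transition state.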